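In `[CH:1]#[N+:2][CH2-:9].COC[N:3]=[C:8](C)C>>COC[N:3]1[CH2:9][N:2]=[CH:1][C:8]1(C)C` the bonds to be made are C1-C8 and C9-N3, and no bond has to be broken. The step drawn here, read from left to right, is a 1,3-dipolar cycloaddition of a nitrile ylide to an imine.

The nitrile ylide `[CH:1]#[N+:2][CH2-:9]` is a chain of three heavy atoms. C1 bears one hydrogen and a triple bond to N2, N2 carries the formal positive charge, and C9, a methylene end, carries the formal negative charge. The imine `COC[N:3]=[C:8](C)C` has a double bond between N3 and C8. N3 bears a methoxymethyl group, and C8 bears two methyl groups. The two ends of the ylide meet the two ends of that double bond in a definite sense: C1, the end with the hydrogen, bonds to the imine carbon C8, and the methylene end C9 bonds to the imine nitrogen N3. C8-N3 drops to a single bond. The triple bond at C1 is drawn as a double bond to N2 on the product side. The product `COC[N:3]1[CH2:9][N:2]=[CH:1][C:8]1(C)C` holds a new five-membered ring made of N3, C9, N2, C1 and C8, and it carries no formal charge. C8 now bears four single bonds, and N3 bears three.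

The two barriers told here count from the separated molecules; in this class two molecules meet at the saddle point; all at B3LYP-D3(BJ)/def2-SVP, geometries and harmonic frequencies too, as ideal gases at 298.15 K and 1 atm each. A Gibbs free energy of activation adds to the electronic barrier the changes in zero-point energy, thermal enthalpy and, times minus the temperature, entropy. A correction of +15.1 kcal/mol leads from this step's barrier of 3.4 kcal/mol in electronic energy to 18.5 kcal/mol in free energy. Two molecules become one unit at the saddle point, so free motion turns into vibration: the entropy term alone comes to +13.9 kcal/mol. 30 steps counted for the class: a median correction of +13.4 kcal/mol, four in five between +12.9 kcal/mol and +14.8 kcal/mol; this step's correction lies over that range. On a further step of the class add 13.4 kcal/mol to the electronic barrier and keep a margin of 1.4 kcal/mol: that held in at least four of five counted steps. The rule's answer for this step is 16.8 kcal/mol, the calculated barrier 18.5 kcal/mol; they part by 1.7 kcal/mol: outside the margin.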